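Which groups sit on the reacting atoms of `c1coc([S@@:8]([S:1][CH3:6])=[O:4])c1>>[CH2:6]=[S:1].c1coc([S:8][OH:4])c1`?

As drawn, from left to right, this step is a syn elimination of a thiosulfinate over five centres, giving a thiocarbonyl compound and a sulfenic acid.

What does the reactant carry at those atoms? S8 bears three partners: O4 by a double bond, S1 by a single bond, and a furan ring through the ring carbon next to the ring oxygen. S1 links S8 to C6, the carbon of a methyl group, and H6 is one of that group's three hydrogens.

Which bonds change? H6 passes from C6 to O4: H6-C6 breaks and H6-O4 forms. S1-S8 breaks as well, C6-S1 rises to a double bond, and S8-O4 drops to a single bond.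

What comes away? One product is thioformaldehyde, `[CH2:6]=[S:1]`, made of C6, S1 and two hydrogens. The other, `[OH:4][S:8]c1ccco1`, has S8 between the furan ring and a hydroxyl group made of O4 and the former H6.

Every barrier here is an electronic energy at B3LYP-D3(BJ)/def2-SVP; each barrier stands above the reactant at its lowest located minimum; the geometries are those optimised in the gas phase, and a solvent model enters by single-point energies on them.

This step's barrier is 17.6 kcal/mol in the gas phase and 18.8 kcal/mol in a conductor-like polarizable continuum model of acetonitrile: the change of medium shifts the barrier by +1.2 kcal/mol.

Across the 89 steps counted in this class, the median shift of the barrier is +0.9 kcal/mol; eight of ten lie between +0.1 kcal/mol and +1.5 kcal/mol; this step belongs to those counted and lies within that span.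

When a further step of the class is taken up, the barrier in the gas phase plus 0.9 kcal/mol serves as the estimate of the one in the conductor-like model of acetonitrile; that estimate has a margin of 0.8 kcal/mol (so far does the span reach from its median); the margin is on the shift alone, not on how true the continuum model is; the margin of this class is larger than half of its median shift (0.8 kcal/mol against 0.9 kcal/mol): in eight of ten counted steps the barrier shifts the same way, by +0.1 kcal/mol at one end and +1.5 kcal/mol at the other.

This step's barrier by the rule is 17.6 kcal/mol plus 0.9 kcal/mol, which is 18.5 kcal/mol; the calculation in the conductor-like model of acetonitrile gives 18.8 kcal/mol, a distance of 0.3 kcal/mol, inside the margin; without the 0.9 kcal/mol of the rule the gap is 1.2 kcal/mol. Oxidised sulfur needs a larger basis than def2-SVP. B3LYP-D3(BJ)/def2-SVP puts this step's gas-phase barrier too low: on the same geometries ωB97M-V/def2-TZVP gives 29.5 kcal/mol.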